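`COC(OC)[C:4]1=[CH:3][CH:7]=[CH:6][C@@H:1]1[B:9](C)C`

A: B9 with its two methyl groups sits on C1, a saturated ring carbon that carries one hydrogen, and the dimethoxymethyl group sits on the neighbouring ring carbon C4: `COC(OC)[C:4]1=[CH:3][CH:7]=[CH:6][C@@H:1]1[B:9](C)C>>COC(OC)[C@@:4]1([B:9](C)C)[CH:3]=[CH:7][CH:6]=[CH:1]1`.

B: So what changes in the five-membered ring?

A: B9-C4 forms and B9-C1 breaks. C1-C6 rises to a double bond, C3-C7 rises to a double bond, C4-C3 drops to a single bond and C7-C6 drops to a single bond.

B: What do we call that?

A: As drawn, from left to right, this step is a [1,5]-sigmatropic shift of a boryl group around a cyclopentadiene ring.

B: What would one expect from the structures alone?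

A: The forecaster reasoned that the empty p orbital on boron could interact with the ring's pi system. It pictured a well-stabilised bridged transition state. The forecaster expected the dimethoxymethyl group to hamper the approach of boron to C4.

B: And the product side?

A: The forecaster reasoned that the acetal group would leave an alkene position and share C4 with boron. It argued that substituents would prefer alkene positions, and that two groups on one saturated carbon should be costly. A contact between boron and an acetal oxygen should not pay that back, and the forecaster expected the shift to be uphill.

B: How high is the saddle point, then?

A: Unless something else is named, an energy here is an electronic energy at ωB97M-V/def2-TZVP on geometries from B3LYP-D3(BJ)/def2-SVP in the gas phase, and a barrier is counted from the reactant at its lowest located minimum. The calculation gives a 6.6 kcal/mol barrier in electronic energy above the reactant at its lowest located minimum at ωB97M-V/def2-TZVP//B3LYP-D3(BJ)/def2-SVP in the gas phase. The blind forecast of 14.0 kcal/mol for the barrier in electronic energy above the reactant at its lowest located minimum at ωB97M-V/def2-TZVP//B3LYP-D3(BJ)/def2-SVP in the gas phase came out 7.4 kcal/mol too high.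

B: And from the minimum where the path itself begins?

A: There the computed path has a 5.2 kcal/mol barrier in electronic energy above the minimum at the reactant end of the path at ωB97M-V/def2-TZVP//B3LYP-D3(BJ)/def2-SVP in the gas phase.

B: What about other levels on the same structures?

A: On the geometries optimised at B3LYP-D3(BJ)/def2-SVP, the saddle point's and those of the minima on both sides, the barrier in electronic energy above the reactant at its lowest located minimum in the gas phase comes to 8.1 kcal/mol at B3LYP-D3(BJ)/def2-SVP, 8.4 kcal/mol at B3LYP-D3(BJ)/def2-TZVP, 5.5 kcal/mol at M06-2X/6-31G(d), 5.8 kcal/mol at M06-2X/def2-TZVP and 6.6 kcal/mol at ωB97M-V/def2-TZVP.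

B: Set each against the level of the geometries, then.

A: With the functional kept, going from B3LYP-D3(BJ)/def2-SVP to B3LYP-D3(BJ)/def2-TZVP//B3LYP-D3(BJ)/def2-SVP, in electronic energy in the gas phase, moves the barrier, counted from the reactant at its lowest located minimum, by 0.3 kcal/mol, which counts as about the same. With the functional changed, going from B3LYP-D3(BJ)/def2-SVP to M06-2X/6-31G(d)//B3LYP-D3(BJ)/def2-SVP, in electronic energy in the gas phase, lowers the barrier, counted from the reactant at its lowest located minimum, by 2.6 kcal/mol. The second basis belongs beside it: going from B3LYP-D3(BJ)/def2-SVP to M06-2X/def2-TZVP//B3LYP-D3(BJ)/def2-SVP, in electronic energy in the gas phase, lowers the barrier, counted from the reactant at its lowest located minimum, by 2.4 kcal/mol.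

B: And a surrounding medium?

A: The calculation covers two solvents, with two models each. Going from the gas phase to a conductor-like polarizable continuum model of acetonitrile at B3LYP-D3(BJ)/def2-SVP, in electronic energy, moves the barrier, counted from the reactant at its lowest located minimum, by 0.5 kcal/mol, which counts as about the same, and going from the gas phase to the SMD (solvation model based on density) continuum model of acetonitrile at B3LYP-D3(BJ)/def2-SVP, in electronic energy, moves the barrier, counted from the reactant at its lowest located minimum, by 0.9 kcal/mol, which counts as about the same. Going from the gas phase to a conductor-like polarizable continuum model of toluene at B3LYP-D3(BJ)/def2-SVP, in electronic energy, moves the barrier, counted from the reactant at its lowest located minimum, by 0.2 kcal/mol, which counts as about the same, and going from the gas phase to the SMD (solvation model based on density) continuum model of toluene at B3LYP-D3(BJ)/def2-SVP, in electronic energy, moves the barrier, counted from the reactant at its lowest located minimum, by 0.5 kcal/mol, which counts as about the same.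

B: Where does the step lead?

A: The step has a reaction energy in electronic energy between the minima at the two ends of the path at B3LYP-D3(BJ)/def2-SVP in the gas phase that comes to 2.2 kcal/mol. It has a reaction energy in electronic energy between the minima at the two ends of the path at ωB97M-V/def2-TZVP//B3LYP-D3(BJ)/def2-SVP in the gas phase that comes to 1.8 kcal/mol. The step also comes with a reaction energy in electronic energy between the separate, relaxed molecules of the two sides at ωB97M-V/def2-TZVP//B3LYP-D3(BJ)/def2-SVP in the gas phase that comes to 3.2 kcal/mol. The blind forecast of 4.0 kcal/mol for the reaction energy in electronic energy between the separate, relaxed molecules of the two sides at ωB97M-V/def2-TZVP//B3LYP-D3(BJ)/def2-SVP in the gas phase came out 0.8 kcal/mol too high, which counts as a hit.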